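The oxazole ring with its methyl and phenyl groups, the ethylene tether and the pyridine ring stay the same on both sides of the step in this molecule: `[O:4]1[CH2:8][CH2:7][C:1]([CH2:2][CH2:3]1)([C:5](O)=O)[CH2:6]c1cnc(OCCc2c(C)oc(-c3ccccc3)n2)cc1`. No bond forms or breaks: this is a tetrahydropyran ring passing out of its chair. The folding part is the ring C2-C3-O4-C8-C7-C1, in which O4 sits opposite C1 and has C3 and C8 as its neighbours. The ring atoms C2, C3, C7 and C8 are methylene carbons that bear hydrogens alone. C1 is the one substituted ring carbon: it carries the carboxylic acid carbon C5 and the methylene carbon C6, and C6 leads on to the pyridine ring, whose oxygen joins the tether to the oxazole. The structures and energies were obtained with the neural network potential OrbMol v2. The drawing leaves the shape of the ring open. Which group on C1 stands axial in the starting chair, and which lies equatorial? Is this chair the lower of the ring's chairs? What form does the ring reach at the end of the step? How does its puckering change along the path? How tall is the barrier, and where does the end lie relative to the start? The chair is the one in which C6 on C1 is equatorial and C5 on C1 is axial. Whether this chair is the lower of the two was not computed. From the chair the ring goes over to a boat-like form. The ring's puckering amplitude moves from 0.56 Å through 0.56 Å at the saddle point to 0.77 Å. The potential was trained to match ωB97M-V in def2-TZVPD. The energies that follow belong to the whole molecule, with the acid, the tether and the aromatic rings included. The scale is gas-phase electronic energy, from the starting form. The path passes a saddle point 9.8 kcal/mol above the start. The path started from a single initial conformer. The end lies 4.6 kcal/mol above the start, and the boat-like form faces a return barrier of 5.2 kcal/mol. This is the first leg of a ring inversion; the way on to the other chair was not computed.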